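`CC(C)/[CH:8]=[S+:9]/[O-:4].CN(C)C(=O)[CH:7]=[CH2:6]>>CC(C)[C@@H:8]1[S:9][O:4][CH2:6][C@H:7]1C(=O)N(C)C`

`CC(C)/[CH:8]=[S+:9]/[O-:4].c1cc([CH:7]=[CH2:6])co1>>CC(C)[C@H:8]1[S:9][O:4][CH2:6][C@@H:7]1c1ccoc1`

One class holds both reactions shown: taken from left to right as drawn, either one is a 1,3-dipolar cycloaddition of a sulfine (a thiocarbonyl oxide) to an alkene.

Both the dimethylcarbamoyl member and the 3-furyl member have the same sulfine on the left-hand side: an isopropyl group on C8, C8 doubly bonded to S9, a formal plus charge on S9, a formal minus charge on O4. Its partner in each is an alkene with a double bond between C7 and C6, where C6 is a bare methylene end and C7 carries one hydrogen and the group. Right-hand side of each: one neutral product, a five-membered ring running C8, S9, O4, C6, C7 and back to C8. Two bonds are new there: C8-C7 forms and O4-C6 forms. C8-S9 drops to a single bond, C7-C6 drops to a single bond, and the two formal charges are gone. The one changed group is the substituent on C7. In the dimethylcarbamoyl member it is joined by its carbonyl carbon, which also bears the dimethylamino nitrogen; in the 3-furyl member it is a furan ring joined by a ring carbon. On both sides the group sits directly on C7, an atom whose bonds change; in the product, C8 and C6 are the ring neighbours of C7.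

Two reaction energies within 1.0 kcal/mol of each other are too close to call; otherwise the more negative one is named as the lower; the four numbers rest on the structures optimised in the gas phase; the reaction energies compared are electronic ones, from the single level B3LYP-D3(BJ)/def2-SVP; a reaction energy is, for both members, the difference between the separate, relaxed molecules of the two sides, left-hand side subtracted from right-hand side. The dimethylcarbamoyl member's reaction energy in the gas phase amounts to -45.3 kcal/mol, the 3-furyl member's to -41.6 kcal/mol, so that the dimethylcarbamoyl member lies 3.7 kcal/mol lower. The reaction energies in a conductor-like polarizable continuum model of toluene are -43.4 kcal/mol (the dimethylcarbamoyl member) and -39.6 kcal/mol (the 3-furyl member): the dimethylcarbamoyl member is lower in reaction energy by 3.8 kcal/mol. The 3-furyl member's reaction energy less the dimethylcarbamoyl member's equals the energy of an exchange on paper, in which the 3-furyl member's reaction runs forwards and the dimethylcarbamoyl member's backwards. As the medium changes, the dimethylcarbamoyl member's reaction energy shifts by +1.9 kcal/mol, the 3-furyl member's by +2.0 kcal/mol; the difference reads +3.7 kcal/mol in the gas phase and +3.8 kcal/mol in the conductor-like model of toluene and so changes by 0.1 kcal/mol. The count for this class covers 480 pairs built from 376 reactions: this change of medium shifts a reaction energy by 1.8 kcal/mol and the difference within a pair by 0.3 kcal/mol, median sizes; in eight pairs out of ten the difference changes by at most 0.5 kcal/mol; 374 pairs can be ranked in the gas phase, and in the conductor-like model of toluene the ranking is unchanged in 364, reversed in none and lost, as too close, in 10; this pair is part of that count. For one more pair from the class, the difference in the gas phase serves as the estimate in the conductor-like model of toluene, to within 0.5 kcal/mol eight times out of ten; the ranking is kept in 364 of 374 ranked pairs; single reaction energies are shifted at least twice as much, 1.8 kcal/mol against 0.3 kcal/mol in the median; whether the continuum model is right in itself, these counts do not say. The rule, applied to this pair, misses by 0.1 kcal/mol, within the 0.5 kcal/mol allowed; and the dimethylcarbamoyl member keeps the lower reaction energy from the gas phase to the conductor-like model of toluene.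

How often such an estimate holds was counted on some computed cases of the class; for further cases it may hold less often.

The def2-SVP basis is too small for the bonds of oxidised sulfur. With the geometries unchanged, a better level, ωB97M-V/def2-TZVP, gives gas-phase reaction energies of -36.6 kcal/mol for the dimethylcarbamoyl member and -33.2 kcal/mol for the 3-furyl member.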